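In the step `[H]/[N:4]=[CH:6]\C.C/[CH:2]=[C:1](\C)[NH2:5]>>[H]/[N:5]=[C:1](\C)[CH:2](C)[CH:6](C)[NH2:4]`, where C2-C6 and H5-N4 have to be made and N5-H5 has to be broken, what barrier does the calculation give, and what is to be allowed for on a next step of the same class? The steps of one class all share one pattern of changing bonds between the same elements; in this step a carbon-carbon bond forms, a hydrogen-nitrogen bond forms, a hydrogen-nitrogen bond breaks, a carbon-nitrogen single bond becomes a double bond, a carbon-carbon double bond becomes a single bond and a carbon-nitrogen double bond becomes a single bond; the members are steps that start from two molecules, taken from a public data set and computed anew. For the class it counts which bonds change and which of them share an atom, nothing else in the molecules; no member has more than 10 non-hydrogen atoms. One molecule is an imine: N4 is double-bonded to C6 and carries one hydrogen, and C6 carries one hydrogen and a methyl group. The other is an enamine: C1 is double-bonded to C2 and carries a methyl group and the amino nitrogen N5, which bears two hydrogens, one of them H5; C2 carries one hydrogen and a methyl group. C2-C6 joins the two molecules, and H5 is the hydrogen carried from N5 to N4. C1-C2 drops to a single bond, C1-N5 rises to a double bond and C6-N4 drops to a single bond. At the saddle point the reacting atoms C1, C2, C6, N4, H5 and N5 form a ring of six atoms. In the product N5 is an imine nitrogen with one hydrogen, N4 is an amino nitrogen with two hydrogens, and C2 and C6, now bonded to each other, each bear one hydrogen and one methyl group. The geometries come from B3LYP-D3(BJ)/def2-SVP; the barriers, electronic energies in the gas phase, count from the separated molecules. At B3LYP-D3(BJ)/def2-SVP this step's barrier is 11.4 kcal/mol, at ωB97M-V/def2-TZVP 19.6 kcal/mol: a move by +8.2 kcal/mol. Over 34 steps of the class, computed alike, that change has a median of +8.2 kcal/mol; its middle eight tenths run from +6.6 kcal/mol to +9.2 kcal/mol: this step lies inside that span. For a next step of this class computed alike, add the class's median to its barrier at B3LYP-D3(BJ)/def2-SVP and allow 1.6 kcal/mol either way for the barrier at ωB97M-V/def2-TZVP: it held in eight of ten or more of these steps. Taken as it is, this step's barrier at B3LYP-D3(BJ)/def2-SVP misses the one at ωB97M-V/def2-TZVP by 8.2 kcal/mol; the class's median added gives a sum of 19.6 kcal/mol, 0.0 kcal/mol away: within the allowance. This step is itself among the 34 steps counted.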